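Start with the reacting atoms of `C[C@@H]1C[C@H:6]2[CH:2]=[N:1][C@@H:3]1[N:7]=[N:9]2>>C[C@@H]1C[CH:6]=[CH:2][N:1]=[CH:3]1.[N:9]#[N:7]`. N7 and N9 are joined by a double bond and form the azo bridge. N9 is bonded to C6 and N7 is bonded to C3. The imine bridge links the same two bridgehead carbons: C6 carries C2, C2 is double bonded to N1, and N1 is bonded to C3. The third bridge is saturated, with a methylene next to C6 and the methyl-bearing carbon next to C3.

What has to change? C6-N9 breaks and N7-C3 breaks. C6-C2 rises to a double bond, C3-N1 rises to a double bond, and N1-C2 drops to a single bond. N9-N7 ends as the triple bond of dinitrogen, and a six-membered ring remains. The step drawn here, read from left to right, is a retro-Diels-Alder loss of dinitrogen from the bicyclic adduct of an azine and an alkene.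

What would you forecast from the structures alone? The forecaster reasoned that the triple bond of dinitrogen would repay the stretching of C6-N9 and N7-C3. The forecaster expected radical-like character at C6 and C3 to spread into the new conjugated system at the transition state. For the overall balance, the forecaster argued that two carbon-nitrogen single bonds and a nitrogen-nitrogen double bond would be traded for the triple bond, a new carbon-carbon double bond and conjugation.

So how high is the barrier? The level is ωB97M-V/def2-TZVP//B3LYP-D3(BJ)/def2-SVP in the gas phase and the energies are given in electronic energy, unless something else is named; a barrier is counted from the reactant at its lowest located minimum. The calculation arrives at an 11.2 kcal/mol barrier in electronic energy above the reactant at its lowest located minimum at ωB97M-V/def2-TZVP//B3LYP-D3(BJ)/def2-SVP in the gas phase. The blind forecast of 28.0 kcal/mol for the barrier in electronic energy above the reactant at its lowest located minimum at ωB97M-V/def2-TZVP//B3LYP-D3(BJ)/def2-SVP in the gas phase lies 16.8 kcal/mol over the calculated value.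

Now you can climb the ladder of energies. Next comes a 9.3 kcal/mol barrier in electronic energy with zero-point energy above the reactant at its lowest located minimum at ωB97M-V/def2-TZVP//B3LYP-D3(BJ)/def2-SVP in the gas phase. One rung on stands a 9.5 kcal/mol barrier in enthalpy above the reactant at its lowest located minimum at ωB97M-V/def2-TZVP//B3LYP-D3(BJ)/def2-SVP in the gas phase. The free energy of activation is the difference in Gibbs free energy between the saddle point and the reactant, the quantity that enters the rate of a step. Here you read a 9.0 kcal/mol barrier in free energy (harmonic, 1 atm) above the reactant at its lowest located minimum at ωB97M-V/def2-TZVP//B3LYP-D3(BJ)/def2-SVP in the gas phase. Swap the treatment of the low modes and you have a 9.0 kcal/mol barrier in free energy (low modes after Grimme, 1 atm) above the reactant at its lowest located minimum at ωB97M-V/def2-TZVP//B3LYP-D3(BJ)/def2-SVP in the gas phase. Swap the standard state and you have a 9.0 kcal/mol barrier in free energy (harmonic, 1 M) above the reactant at its lowest located minimum at ωB97M-V/def2-TZVP//B3LYP-D3(BJ)/def2-SVP in the gas phase. Swap both and you arrive at a 9.0 kcal/mol barrier in free energy (low modes after Grimme, 1 M) above the reactant at its lowest located minimum at ωB97M-V/def2-TZVP//B3LYP-D3(BJ)/def2-SVP in the gas phase.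

What happens if you keep the geometries and change the method? The barrier in electronic energy above the reactant at its lowest located minimum in the gas phase, always with the saddle point and the minima on both sides as optimised at B3LYP-D3(BJ)/def2-SVP, comes to 7.7 kcal/mol at B3LYP-D3(BJ)/def2-SVP, 10.1 kcal/mol at M06-2X/6-311+G(d,p), 11.6 kcal/mol at ωB97X-D/6-311+G(d,p), 12.6 kcal/mol at ωB97X-D/def2-SVP and 11.2 kcal/mol at ωB97M-V/def2-TZVP. Take the method of the geometry as your reference. Then going from B3LYP-D3(BJ)/def2-SVP to M06-2X/6-311+G(d,p)//B3LYP-D3(BJ)/def2-SVP, in electronic energy in the gas phase, raises the barrier, counted from the reactant at its lowest located minimum, by 2.4 kcal/mol. Next, going from B3LYP-D3(BJ)/def2-SVP to ωB97X-D/6-311+G(d,p)//B3LYP-D3(BJ)/def2-SVP, in electronic energy in the gas phase, raises the barrier, counted from the reactant at its lowest located minimum, by 3.9 kcal/mol. Finally, going from B3LYP-D3(BJ)/def2-SVP to ωB97X-D/def2-SVP//B3LYP-D3(BJ)/def2-SVP, in electronic energy in the gas phase, raises the barrier, counted from the reactant at its lowest located minimum, by 4.9 kcal/mol.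

Where does the step lead? The path closes on a -35.0 kcal/mol reaction energy in electronic energy between the minima at the two ends of the path at ωB97M-V/def2-TZVP//B3LYP-D3(BJ)/def2-SVP in the gas phase. The geometry's method records a -32.7 kcal/mol reaction energy in electronic energy between the minima at the two ends of the path at B3LYP-D3(BJ)/def2-SVP in the gas phase. The two sides come to a -33.3 kcal/mol reaction energy in electronic energy between the separate, relaxed molecules of the two sides at ωB97M-V/def2-TZVP//B3LYP-D3(BJ)/def2-SVP in the gas phase. The blind forecast of -45.0 kcal/mol for the reaction energy in electronic energy between the separate, relaxed molecules of the two sides at ωB97M-V/def2-TZVP//B3LYP-D3(BJ)/def2-SVP in the gas phase lies 11.7 kcal/mol under the calculated value.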